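The reaction as drawn is `C[N+:1](=[CH2:9])[N-:5]C(=O)c1ccccc1.C[C:2]#[CH:3]>>C[N:1]1[CH2:9][CH:3]=[C:2](C)[N:5]1C(=O)c1ccccc1`. In the left-hand molecule, N1 bears a methyl group and a formal positive charge, and a double bond joins it to the methylene carbon C9, which carries two hydrogens and no other group. N1 is also bonded to N5, which bears a formal negative charge and a benzoyl group, attached through the carbonyl carbon. The second molecule is propyne: a methyl group sits on the internal alkyne carbon C2, and the terminal alkyne carbon C3 carries one hydrogen. The chain C9, N1, N5 offers two outer atoms, and the triple bond offers two carbons to meet them. C9-C3 forms between the methylene carbon and the terminal alkyne carbon, and N5-C2 forms between the negatively charged nitrogen and the alkyne carbon that bears the methyl group. C9-N1 drops to a single bond, and C3-C2, drawn as a triple bond in propyne, is a double bond on the right-hand side. The product is neutral at both nitrogens and holds a new ring of five atoms.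

For this reaction's class there is a card (a summary in numbers, counted over reactions of one class), made from 42 reactions that we computed ourselves; as drawn, each is a 1,3-dipolar cycloaddition of an azomethine imine to an alkyne; these reactions all pair an azomethine imine with a terminal alkyne; the card takes, of each reaction, the path that bonds the substituted carbon of the alkyne to the nitrogen end of the dipole. The level is ωB97M-V/def2-TZVP//B3LYP-D3(BJ)/def2-SVP in the gas phase, the energies are electronic, and a barrier counts from the separated molecules. From 4.4 kcal/mol to 13.3 kcal/mol run the middle eight tenths of the card's barriers; the median of all is 9.9 kcal/mol. Tried on its own members, each left out in turn, the median of the others misses the calculated barrier by 2.7 kcal/mol on the mean; 43% of these estimates lie within two kcal/mol. The estimate for this reaction is 9.9 kcal/mol: the median of the members beside it. Computed for this reaction itself, the barrier is 13.7 kcal/mol. Held against the range that eight in ten of the card's barriers fill, this barrier lies over its upper end. The estimate missed by 3.8 kcal/mol, too low; that is larger than the card's mean error of 2.7 kcal/mol. At the saddle point, eight of ten of the card's reactions show C9-C3 at 2.05 Å to 2.28 Å; estimate 2.15 Å, calculation 2.12 Å; eight of ten of the card's reactions show N5-C2 at 2.39 Å to 2.62 Å; estimate 2.50 Å, calculation 2.51 Å.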